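As drawn, `Fc1ccc([C:9]#[N+:7][CH2-:5])cc1.C[C:3]#[C:2]c1ccco1>>C[C:3]1=[C:2](c2ccco2)[CH2:5][N:7]=[C:9]1c1ccc(F)cc1` places a para-fluorophenyl group on C9, a methyl group on C3 and a furan ring on C2, attached through the furan carbon next to the ring oxygen, while C5 carries two hydrogens and no other group. As drawn, from left to right, this step is a 1,3-dipolar cycloaddition of a nitrile ylide to an alkyne.

The ylide, `Fc1ccc([C:9]#[N+:7][CH2-:5])cc1`, is a chain of three atoms, C9, N7 and C5, with its aryl group at the C9 end. C9 is joined to N7 by a triple bond and N7 to C5 by a single bond; the formal positive charge stands on N7 and the formal negative charge on C5. The fluorine stands para to C9 on the benzene ring. The alkyne, `C[C:3]#[C:2]c1ccco1`, has its triple bond between C3 and C2, and neither of these two carbons bears a hydrogen. Its two ends differ, with the methyl group at one and the furan ring at the other.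

Two bonds form. C9-C3 joins the aryl-bearing carbon of the ylide to the methyl-bearing carbon of the alkyne, and C5-C2 joins the methylene end to the furan-bearing carbon. C3-C2 is a triple bond in the alkyne and a double bond in the product. The carbon-nitrogen triple bond of the ylide appears in the product as a double bond, and neither formal charge remains. The product, `C[C:3]1=[C:2](c2ccco2)[CH2:5][N:7]=[C:9]1c1ccc(F)cc1`, holds a new five-membered ring of four carbons and one nitrogen. In that ring C3 bears the methyl group, C2 the furan ring and C9 the para-fluorophenyl group, and C5 keeps its two hydrogens.

Gas phase, electronic energies, barriers from the separated molecules; the geometries come from B3LYP-D3(BJ)/def2-SVP. This step's barrier is 5.5 kcal/mol at B3LYP-D3(BJ)/def2-SVP and 8.5 kcal/mol at ωB97M-V/def2-TZVP: it moves by +3.0 kcal/mol. Eight of ten of the 50 steps of its class computed alike show a move between +2.4 kcal/mol and +4.6 kcal/mol, with a median of +2.9 kcal/mol: this step lies inside that span. The barrier at B3LYP-D3(BJ)/def2-SVP with the class's median added came within 1.7 kcal/mol of the barrier at ωB97M-V/def2-TZVP in eight of ten or more of these steps: allow for as much on a next step of the class. For this step too the sum came within the allowance: 8.4 kcal/mol, 0.1 kcal/mol from its barrier at ωB97M-V/def2-TZVP; without the median added the miss is 3.0 kcal/mol; this step is one of the 50 steps counted.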